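The forecaster reasoned that a three-atom unit would meet a two-atom unit here: `CC(=O)[N-:4][N+:7](C)=[CH2:5].FC(F)(F)OC[C:9]#[CH:2]>>CC(=O)[N:4]1[N:7](C)[CH2:5][CH:2]=[C:9]1COC(F)(F)F`. As drawn, from left to right, this step is a 1,3-dipolar cycloaddition of an azomethine imine to an alkyne. Partner A is `[CH2:5]=[N+:7](C)[N-:4]C(C)=O`, which bears N4, C5 and N7, and partner B is `[CH:2]#[C:9]COC(F)(F)F`, which bears C2 and C9.

Read the drawing with me. N4 carries the acetyl group and a formal negative charge, N7 carries a formal positive charge, and C5 is a methylene end doubly bonded to N7. C2 is the terminal carbon of the alkyne, and the trifluoromethoxymethyl group stands on C9. In the product, C5-C2 and N4-C9 are new bonds and close a five-membered ring. C5-N7 drops to a single bond, and the triple bond C2-C9 ends as a double bond.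

What would you make of the two ends? The forecaster judged C5 to be the open end of the three-atom unit. It expected C2 to be the more accessible carbon of the alkyne. It reasoned that the acetyl group would tie up the lone pair on N4. It also reasoned that the group on C9 would hinder approach at that carbon. The forecaster concluded that C5-C2 should be the shorter contact at the saddle point and that N4-C9 should be the longer one.

And the energy? The forecaster argued that the acetyl group would stabilise the three-atom unit and make it costly to disturb. It reasoned that the reaction should therefore have a barrier. It also expected the energy released by the two new bonds to keep the transition state early.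

Now turn to the calculation. The optimised saddle point has a single imaginary frequency of 352i cm-1. The path has a single stage.

Where do the atoms stand? For the carbon pair you find a C5-C2 distance of 2.20 Å at the transition state. The forecast of 2.20 Å for C5-C2 was exactly right, which counts as a hit. For the nitrogen-carbon pair you find an N4-C9 distance of 2.38 Å. The forecast of 2.55 Å for N4-C9 was 0.17 Å too long. In the finished ring the two contacts reach a C5-C2 distance of 1.51 Å at the product end of the path and an N4-C9 distance of 1.41 Å.

Distances alone leave a question open, so we add a second measure. Here the charges are IAO charges and the bond orders are of Wiberg's kind, in the IAO basis, at B3LYP-D3(BJ)/def2-SVP. At the saddle point you read C5-C2 with a bond order of 0.32 at the transition state and N4-C9 with a bond order of 0.22. The two old multiple bonds stand at C5-N7 with a bond order of 1.44 and C2-C9 with a bond order of 2.54. Put on a scale, C5-C2 has covered 31% of the way to its product bond order, and N4-C9 has covered 21% of the way to its product bond order. The two forming bonds have made 26% of their change in bond order on average, and the blind forecast that the transition state would be early holds: the saddle point is early.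

What about the flow of charge? Partner A has given up 0.04 e of charge at the transition state, and partner B has taken up 0.04 e of charge at the transition state. Among the orbitals, the gap from the HOMO of partner A to the LUMO of partner B at B3LYP-D3(BJ)/def2-SVP, 6.0 eV, is smaller than the gap from the HOMO of partner B to the LUMO of partner A at B3LYP-D3(BJ)/def2-SVP, 6.3 eV.

Now we come to energies. Note the convention: energies are given in enthalpy at ωB97M-V/def2-TZVP//B3LYP-D3(BJ)/def2-SVP in the gas phase and a barrier is counted from the complex of the two partners, unless something else is named. What does it cost to bend the partners into shape? The electronic distortion energy of partner A at B3LYP-D3(BJ)/def2-SVP in the gas phase, 12.2 kcal/mol, is larger than that of partner B, 9.6 kcal/mol. The 12.2 kcal/mol of electronic energy to distort partner A, the 9.6 kcal/mol of electronic energy to distort partner B and the electronic interaction energy of -17.5 kcal/mol between them add up to the barrier of 4.3 kcal/mol in electronic energy above the separated molecules at B3LYP-D3(BJ)/def2-SVP in the gas phase.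

How much energy does the whole step release? The calculation arrives at a reaction energy of -56.8 kcal/mol in enthalpy between the minima at the two ends of the path at ωB97M-V/def2-TZVP//B3LYP-D3(BJ)/def2-SVP in the gas phase.

How high is the step from the complex, then? You get a 12.3 kcal/mol barrier in enthalpy above the complex of the two partners at ωB97M-V/def2-TZVP//B3LYP-D3(BJ)/def2-SVP in the gas phase. The blind forecast of 14.0 kcal/mol for the barrier in enthalpy above the complex of the two partners at ωB97M-V/def2-TZVP//B3LYP-D3(BJ)/def2-SVP in the gas phase was 1.7 kcal/mol too high, which counts as a hit.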